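The question is how far the barrier of one step differs from level to level when a single set of optimised structures serves all the levels.

The step as drawn is `C/[C:8](N)=[C:5](N)\[C:7](C)=[C:4](/C)O>>C[C:8]1(N)[C:5](N)=[C:7](C)[C:4]1(C)O`. In the reactant, C8 carries a methyl group and an amino group, C5 an amino group, C7 a methyl group, and C4 a methyl group and a hydroxyl group. The double bonds stand at C5-C8 and C4-C7, and the single bond C5-C7 joins them. C4 and C8 are the two ends of this chain of four carbons, and they are unbonded in the reactant.

In the product, C4-C8 is a new bond, so a ring closes. C5-C8 drops to a single bond, C4-C7 drops to a single bond, and C5-C7 rises to a double bond. The product as drawn is a four-membered ring in which C8 keeps its methyl and amino groups and C4 keeps its methyl and hydroxyl groups. At the saddle point, the reacting atoms form a ring of four atoms.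

The saddle point and the minima on both sides were optimised at B3LYP-D3(BJ)/def2-SVP in gas phase. Every other level here is a single point on those structures. Two things are open. Which way does each other level shift the barrier, and by how much? And how high is the barrier at each level?

The level is B3LYP-D3(BJ)/def2-SVP in the gas phase and the energies are given in electronic energy, unless something else is named; a barrier is counted from the minimum at the reactant end of the path.

Take the shifts one level at a time, beginning with the level whose basis set is that of the optimisation. Set against B3LYP-D3(BJ)/def2-SVP, B3LYP/def2-SVP//B3LYP-D3(BJ)/def2-SVP moves the barrier, counted from the minimum at the reactant end of the path, by 0.5 kcal/mol, which counts as about the same, both in electronic energy in the gas phase.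

Two single points remain, and they share one basis set. Set against B3LYP-D3(BJ)/def2-SVP, M06-2X/def2-TZVP//B3LYP-D3(BJ)/def2-SVP raises the barrier, counted from the minimum at the reactant end of the path, by 4.1 kcal/mol, both in electronic energy in the gas phase.

The last single point is next. Set against B3LYP-D3(BJ)/def2-SVP, ωB97M-V/def2-TZVP//B3LYP-D3(BJ)/def2-SVP raises the barrier, counted from the minimum at the reactant end of the path, by 2.5 kcal/mol, both in electronic energy in the gas phase.

How high, then, is the barrier itself at each level? Keeping the structures of the saddle point and of the minima on both sides as B3LYP-D3(BJ)/def2-SVP gave them, the barrier in electronic energy above the minimum at the reactant end of the path in the gas phase is 30.7 kcal/mol at B3LYP-D3(BJ)/def2-SVP, 31.2 kcal/mol at B3LYP/def2-SVP, 34.8 kcal/mol at M06-2X/def2-TZVP and 33.2 kcal/mol at ωB97M-V/def2-TZVP.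

Now the reaction energies, taken in the same order of levels. The calculation puts the step at an 8.4 kcal/mol reaction energy in electronic energy between the minima at the two ends of the path at B3LYP-D3(BJ)/def2-SVP in the gas phase. Next comes an 8.4 kcal/mol reaction energy in electronic energy between the minima at the two ends of the path at B3LYP/def2-SVP//B3LYP-D3(BJ)/def2-SVP in the gas phase. The third entry is a 7.9 kcal/mol reaction energy in electronic energy between the minima at the two ends of the path at M06-2X/def2-TZVP//B3LYP-D3(BJ)/def2-SVP in the gas phase. The last single point yields a 5.3 kcal/mol reaction energy in electronic energy between the minima at the two ends of the path at ωB97M-V/def2-TZVP//B3LYP-D3(BJ)/def2-SVP in the gas phase.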